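Where does the trimethylsilyl group of this ring compound go, and how high is the barrier on the way there?

Start with the groups on the reacting atoms, as they stand in the reaction `C[Si:1](C)(C)[N:7]1CC[C@@H](C(=O)C(F)(F)F)[C:8]1=[O:4]>>C[Si:1](C)(C)[O:4][C:8]1=[N:7]CC[C@H]1C(=O)C(F)(F)F`. The step drawn here, read from left to right, is a 1,3-shift of a silyl group from nitrogen to oxygen.

Take the reactant, `C[Si:1](C)(C)[N:7]1CC[C@@H](C(=O)C(F)(F)F)[C:8]1=[O:4]`, slowly. Its ring has five members: four carbons and one nitrogen, N7. N7 carries the trimethylsilyl group through its bond to Si1, and Si1 bears three methyl groups besides. Inside the ring, N7 is joined on one side to a methylene carbon and on the other to C8. C8 is the carbonyl carbon of an amide, with O4 doubly bonded to it. The ring carbon next to C8 bears one hydrogen and a trifluoroacetyl group, whose carbonyl carbon carries the trifluoromethyl group. No bond of that side chain changes in this step.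

The reacting atoms are Si1, N7, C8 and O4, and four bonds among them change. Si1-N7 breaks. Si1-O4 forms. N7-C8 rises to a double bond. C8-O4 drops to a single bond.

What is new in the product, `C[Si:1](C)(C)[O:4][C:8]1=[N:7]CC[C@H]1C(=O)C(F)(F)F`, is a silyl ether on C8 and a carbon-nitrogen double bond within the ring. O4 now bears the trimethylsilyl group, and N7 bears nothing beyond its two ring neighbours. The ring keeps its five members, and the trifluoroacetyl group keeps its place on the carbon next to C8.

Gas phase, electronic energies, barriers from the reactant at its lowest located minimum; the geometries come from B3LYP-D3(BJ)/def2-SVP. This step's barrier reads 28.0 kcal/mol at M06-2X/def2-TZVP and 25.9 kcal/mol at ωB97M-V/def2-TZVP, a move by -2.1 kcal/mol. For that change the class's median is -1.3 kcal/mol over 92 steps computed alike; eight of ten lie between -1.7 kcal/mol and -0.8 kcal/mol; this step lies under the lower end of that span. What to allow for on a next step of this class computed alike: 0.5 kcal/mol around the barrier at M06-2X/def2-TZVP with the class's median added, as in eight of ten or more of these steps. This step's own sum, 26.7 kcal/mol, misses its barrier at ωB97M-V/def2-TZVP by 0.8 kcal/mol: more than the allowance; without the median added the miss is 2.1 kcal/mol; this step is itself among the 92 steps counted.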